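The forecaster could see the structures, the bonds that change, the level and the medium. It could see no number of the calculation.

The step as drawn is `O=C[CH2:1][C@H:3](c1ccco1)[O:9][CH:6]=[O:8]>>O=C/[CH:1]=[CH:3]/c1ccco1.[O:9]=[CH:6][OH:8]`.

As drawn, from left to right, this step is an ester pyrolysis (syn elimination of an acid from a carboxylic or carbonic ester).

What do the structures show? H1 sits on C1, next to the aldehyde group, and C3 carries the furan ring and O9. H1-C1 breaks and C3-O9 breaks, while H1-O8 forms. C1-C3 rises to a double bond, O9-C6 rises to a double bond and C6-O8 drops to a single bond. The products are `O=C/C=C/c1ccco1` and `O=CO`. The reacting atoms form a ring of six atoms at the transition state, and the aldehyde carbonyl group is s-cis to the forming C1-C3 double bond.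

How high should the climb be? The forecaster reasoned that H1 would be acidic beside the aldehyde group and that its transfer to O8 would be eased. It reasoned that the furan ring should support positive character at C3 as the carbon-oxygen bond stretches. The forecaster concluded that both ends of the array would be activated. The barrier should lie below that of simple esters because the product is conjugated as well. The forecaster thought that the s-cis arrangement would cost a little.

What should the transition state look like? The forecaster pictured H1 roughly midway between C1 and O8. It expected C3-O9 to be well stretched since the furan ring should support charge at C3. The forecaster concluded that the bonds would change at the same time and that the transition state would be central.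

Now the energies. The setting, unless another is named: electronic energy with zero-point energy, ωB97X-D/def2-TZVP//B3LYP-D3(BJ)/def2-SVP, the gas phase, with a barrier measured from the reactant at its lowest located minimum. Between the two sides of the step stands a 5.3 kcal/mol reaction energy at ωB97X-D/def2-TZVP//B3LYP-D3(BJ)/def2-SVP in the gas phase, in electronic energy with zero-point energy, between the separate, relaxed molecules of the two sides.

The climb to the saddle point is the next question. The barrier in electronic energy with zero-point energy above the reactant at its lowest located minimum in the gas phase, always with the saddle point and the minima on both sides as optimised at B3LYP-D3(BJ)/def2-SVP, comes to 28.0 kcal/mol at B3LYP-D3(BJ)/def2-SVP, 30.2 kcal/mol at B3LYP/6-31G(d), 27.3 kcal/mol at B3LYP-D3(BJ)/def2-TZVP, 35.8 kcal/mol at ωB97M-V/def2-TZVP and 34.3 kcal/mol at ωB97X-D/def2-TZVP. The blind forecast of 34.0 kcal/mol for the barrier in electronic energy with zero-point energy above the reactant at its lowest located minimum at ωB97X-D/def2-TZVP//B3LYP-D3(BJ)/def2-SVP in the gas phase lies 0.3 kcal/mol under the calculated value and counts as a hit.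

Does a surrounding continuum move that barrier? The barrier, counted from the reactant at its lowest located minimum, moves by 0.0 kcal/mol on the way from the gas phase into the SMD (solvation model based on density) continuum model of acetonitrile, at B3LYP-D3(BJ)/def2-SVP, in electronic energy: the two values count as about the same. Likewise, the barrier, counted from the reactant at its lowest located minimum, moves by 0.2 kcal/mol on the way from the gas phase into the SMD (solvation model based on density) continuum model of toluene, at B3LYP-D3(BJ)/def2-SVP, in electronic energy: the two values count as about the same.

Where is H1 at the saddle point? Its path opens with H1-C1 at 1.10 Å at the reactant end of the path and closes with H1-O8 at 1.00 Å at the product end of the path. Between these ends, the optimised structure has H1-C1 at 1.30 Å at the transition state and H1-O8 at 1.33 Å. The forecast of 1.30 Å for H1-O8 is 0.03 Å shorter than the calculated value and counts as a hit.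

The carbon-oxygen bond comes next. The path opens with C3-O9 at 1.46 Å at the reactant end of the path, and the saddle point has C3-O9 at 2.02 Å at the transition state. The forecast of 2.15 Å for C3-O9 is 0.13 Å longer than the calculated value and counts as a hit.

How far has each bond travelled? By bond order is meant the Wiberg bond order in the IAO basis, by charge the IAO charge, at B3LYP-D3(BJ)/def2-SVP. The two bonds to H1 stand at an H1-C1 bond order of 0.48 at the transition state and an H1-O8 bond order of 0.35. The bond order of H1-C1 at the transition state, 0.48, is larger than that of C3-O9, 0.34. The saddle point also has a C1-C3 bond order of 1.19 at the transition state, an O9-C6 bond order of 1.48 and a C6-O8 bond order of 1.46.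

H1-O8 has covered 48% of the way to its product bond order, and H1-C1 has covered 48% of the way to its product bond order. At the transition state, H1-C1 and H1-O8 are about equally far along. For the carbon-oxygen bond, C3-O9 has covered 62% of the way to its product bond order at the transition state. The three forming and breaking bonds have made 53% of their change in bond order on average, and the calculation gives a synchronicity of 0.91 at the transition state.

One matter remains, the look of the path as a whole. The path has a single stage. The blind forecast that the transition state would be central holds: this is a central transition state.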